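Let us look at this case from the forecaster's seat. What could the forecaster see? Only the drawn structures, the list of bonds that change, and the question asked. What could it not see? Any number from the calculation. The reactant is `C=[C:4](/[C:1](N)=[N:2]/C)[CH:8](C)O` and the product is `C=[C:4]=[C:1](N)[N:2](C)[CH:8](C)O`. Read the labels with me. C8 is the carbon that bears a methyl group and a hydroxyl group. In the reactant C8 is bonded to C4, in the product to N2. Between the two pictures C8-C4 breaks and C8-N2 forms. C1 is bonded to both C4 and N2, so the reacting atoms C8, C4, C1 and N2 make a ring of four atoms at the saddle point.

How did the reasoning go? The forecaster reasoned that a saturated carbon shifting over a three-atom frame is a forbidden process when the carbon keeps its configuration. It thought that the alternative with inversion at C8 would demand a badly distorted geometry. The barrier was therefore expected to lie beyond that of ordinary pericyclic rearrangements. The forecaster pictured C8 at long distances from both C4 and N2 at the transition state. The forecaster argued that the hydroxyl group on C8 could stabilise positive or radical character there, and that this would take something off the barrier. The forecaster judged that the product would give up the conjugation of the reactant, so that it should lie above the reactant in energy. From that the transition state was expected to be late, with the forming bond expected to be the shorter of the two and the breaking bond expected to be stretched further.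

Now the calculation. Take the geometry before any energy. The saddle point shows C8-N2 at 2.24 Å and C8-C4 at 2.58 Å at the transition state. How far has each bond changed there? A word on the measure: the charges are IAO charges and the bond orders are of Wiberg's kind, in the IAO basis, at B3LYP-D3(BJ)/def2-SVP on the data set's geometries. The calculation gives a bond order of 0.31 for C8-N2 at the transition state and a bond order of 0.29 for C8-C4. On how far each has come: C8-N2 has made 32% of its change in bond order, and C8-C4 has made 71% of its change in bond order. On the pair as a whole: the two forming and breaking bonds have made 51% of their change in bond order on average.

How high is the saddle point? A convention is needed here: what follows is electronic energy at B3LYP-D3/TZVP in the gas phase wherever nothing else is named, with each barrier counted from the reactant as the data set optimised it on its own. The energies are the RGD1 data set's own, at B3LYP-D3/TZVP; the set assigned the saddle point to this reaction with a trained classifier and reports no path followed from it at a DFT level; bond orders and charges are ours, at B3LYP-D3(BJ)/def2-SVP on the data set's geometries. The calculation gives an 85.5 kcal/mol barrier in electronic energy at B3LYP-D3/TZVP in the gas phase (above the reactant as the data set optimised it on its own). For the two sides it gives a reaction energy in electronic energy at B3LYP-D3/TZVP in the gas phase (between the molecules of the two sides, each as the data set optimised it on its own) that comes to 25.5 kcal/mol. For the way back it gives a reverse barrier of 60.0 kcal/mol in electronic energy at B3LYP-D3/TZVP in the gas phase (above the product as the data set optimised it on its own).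

You now have both halves, and the items can be taken one at a time. On the barrier: the blind forecast of 52.0 kcal/mol for the barrier in electronic energy at B3LYP-D3/TZVP in the gas phase (above the reactant as the data set optimised it on its own) lies 33.5 kcal/mol under the calculated value. On where the saddle point lies: the blind forecast that the transition state would be late does not hold: the saddle point is central. On the forming bond: the blind forecast of 2.12 Å for C8-N2 at the transition state is 0.12 Å shorter than the calculated value and counts as a hit. On the breaking bond: the forecast of 2.28 Å for C8-C4 is 0.30 Å shorter than the calculated value.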